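The forecaster's first thought on seeing the structures is that an alkyl group should hop from one terminus of a three-nitrogen chain to the other. Let us put both structures on the board: the reactant `C[N:2](/[N:7]=[N:9]/O)[CH2:6]C` and the product `C/[N:2]=[N:7]\[N:9](O)[CH2:6]C`. In the reactant the ethyl carbon C6 is bonded to N2, which also carries a methyl group, and the hydroxyl group sits on N9. In the product C6 is bonded to N9, next to that hydroxyl group, and the methyl group remains on N2. Between the two pictures C6-N9 forms and C6-N2 breaks. As drawn, N2-N7 rises to a double bond and N7-N9 drops to a single bond. The four reacting atoms C6, N2, N7 and N9 make a ring of four at the saddle point.

Now the reasoning from the structures alone. The forecaster reasoned that a saturated carbon would have to bridge the two outer nitrogens with only one orbital lobe to share between them. It reasoned that such a shift should demand a stretched arrangement of both carbon-nitrogen contacts. From that orbital difficulty the forecaster expected a barrier above those of ordinary polar steps. The hydroxyl and methyl groups were thought to change this only slightly. The forecaster argued that one carbon-nitrogen bond is traded for another of the same type, and it thought that the two sides should lie close in energy. On that reasoning it expected a central transition state. Both contacts to C6 should then be long and alike in the forecaster's view, and it guessed the breaking one would be a touch the shorter.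

We turn to the geometry at the saddle point, where the calculation gives C6-N9 at 2.23 Å and C6-N2 at 2.31 Å at the transition state. The guess that the breaking contact would be the shorter of the two does not hold. For how much bonding is left in those contacts we need a convention: the charges are IAO charges and the bond orders are of Wiberg's kind, in the IAO basis, at B3LYP-D3(BJ)/def2-SVP on the data set's geometries. With it the calculation gives a bond order of 0.34 for C6-N9 at the transition state and a bond order of 0.39 for C6-N2. Along the nitrogen chain it gives a bond order of 1.45 for N2-N7 and a bond order of 1.50 for N7-N9. On how far each contact to C6 has come: C6-N9 has made 35% of its change in bond order, and C6-N2 has made 61% of its change in bond order. Averaging the pair, on average the two forming and breaking bonds stand at 48% of their change in bond order.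

Next the energies, and for those we fix the convention too: barriers are counted from the reactant as the data set optimised it on its own; unless something else is named they are given in electronic energy, in the gas phase, at B3LYP-D3/TZVP. Bond orders and charges are ours, at B3LYP-D3(BJ)/def2-SVP on the geometries of the RGD1 data set; the energies are that set's own, at B3LYP-D3/TZVP; the set assigned the saddle point to this reaction with a trained classifier, and it reports no path followed from it at a DFT level. For the forward direction the calculation gives a 66.4 kcal/mol barrier in electronic energy at B3LYP-D3/TZVP in the gas phase (above the reactant as the data set optimised it on its own). Comparing the two sides of the board, it gives a reaction energy of 3.6 kcal/mol in electronic energy at B3LYP-D3/TZVP in the gas phase (between the molecules of the two sides, each as the data set optimised it on its own). For the way back it gives a reverse barrier in electronic energy at B3LYP-D3/TZVP in the gas phase (above the product as the data set optimised it on its own) that comes to 62.8 kcal/mol.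

Now we go through the items one by one. On the height of the barrier: the blind forecast of 50.0 kcal/mol for the barrier in electronic energy at B3LYP-D3/TZVP in the gas phase (above the reactant as the data set optimised it on its own) came out 16.4 kcal/mol too low. On the place of the saddle point between the two sides: the blind forecast that the transition state would be central holds: the saddle point is central. On the forming contact: the blind forecast of 2.18 Å for C6-N9 at the transition state came out 0.05 Å too short, which counts as a hit. On the breaking contact: the forecast of 2.12 Å for C6-N2 came out 0.19 Å too short.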